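`CS[CH:3]=[C:5]=O.CS[CH:6]=[C:2]=O`

On C3 sit a methylthio group and a hydrogen, and next to it stands C5, which carries the oxygen of the ketene. The second molecule repeats the arrangement: a methylthio group and a hydrogen on C6, and the oxygen on C2. The two reactants are one compound, `CSC=C=O`. Each molecule brings a two-carbon unit, C3 with C5 and C6 with C2.

Which bonds have to change? Two bonds form: C3-C2 and C5-C6. C3-C5 drops to a single bond, and C6-C2 drops to a single bond. The product is a four-membered ring of carbon atoms with two carbonyl groups across from each other. C3 and C6 keep their methylthio groups and stand opposite one another, and C5 and C2 carry the oxygens.

The step drawn here, read from left to right, is a [2+2] cycloaddition of two ketenes to a cyclobutane-1,3-dione.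

What should happen when the two molecules meet? From the structures one would expect each terminal carbon to be nucleophilic and each central carbon to be electrophilic, though the forecaster mistakenly credited the terminal carbon's nucleophilicity to the sulfur lone pairs beside it, when it comes from donation by the ketene oxygen. The forecaster reasoned that C3 should add to C2 at the start. It reasoned that this contact should build zwitterionic character. Negative charge should spread over an enolate-like fragment and positive charge over an acylium-like fragment. The methylthio groups should help to stabilize both. Only once that bond stood substantially formed would the fragment rotate to close C5-C6. That sequence should give a path in two stages with C3-C2 forming ahead of C5-C6. The transition state should sit at a central degree of advancement.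

How high should the barrier be? The forecaster argued that the cost should come from two closed-shell cumulenes having to distort and from a zwitterion only partly stabilized. It thought that the sulfur groups should lower that cost somewhat. It argued that delocalization should also make each ketene less reactive.

Now the path itself, and what its numbers mean. Energies are given in electronic energy at B3LYP-D3(BJ)/def2-SVP in the gas phase, unless something else is named, and a barrier is counted from the complex of the two partners, and bond orders are Wiberg bond orders in the IAO basis and charges are IAO charges.

How do the two pairs of carbons that are to bond, C3 with C2 and C5 with C6, stand near the start of the stretch? At 2% of the stretch of the path in which the bonds change the electronic energy at B3LYP-D3(BJ)/def2-SVP in the gas phase is 11.9 kcal/mol above the complex of the two partners, with C3-C2 at 2.45 Å (bond order 0.10), C5-C6 at 2.99 Å (0.01).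

Where on the path does the transition state lie? The transition state comes at 25% of the stretch of the path in which the bonds change. The blind forecast that the transition state would be central does not hold: judged by how far the bond changes have come, the transition state is early.

How high is that saddle point? The calculation gives a 17.6 kcal/mol barrier in electronic energy above the complex of the two partners at B3LYP-D3(BJ)/def2-SVP in the gas phase. Right beside it stands a 22.1 kcal/mol barrier in electronic energy above the complex of the two partners at ωB97M-V/def2-TZVP//B3LYP-D3(BJ)/def2-SVP in the gas phase. The blind forecast of 24.0 kcal/mol for the barrier in electronic energy above the complex of the two partners at B3LYP-D3(BJ)/def2-SVP in the gas phase came out 6.4 kcal/mol too high.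

Do the two new bonds form together or one after the other? At the saddle point the two can be compared directly: at the transition state, C3-C2 is further along than C5-C6. Over the whole stretch, C3-C2 reaches half of its change at 25% of the stretch of the path in which the bonds change, and C5-C6 reaches half of its change at 64% of that stretch. As to the sequence, the blind forecast that C3-C2 would change before C5-C6 along the path holds: along the path C5-C6 lags behind C3-C2.

Does the path break into separate parts? The forecast that the path would run in two stages does not hold: along the path the bonds change in one stage.

What do the two new bonds look like towards the close of the stretch? At 76% of the stretch of the path in which the bonds change the electronic energy at B3LYP-D3(BJ)/def2-SVP in the gas phase is 5.3 kcal/mol above the complex of the two partners, with C3-C2 at 1.57 Å (bond order 0.85), C5-C6 at 1.98 Å (0.58). At 76% of that stretch the path is not yet at its end: the energy there lies 25.2 kcal/mol above the minimum at the product end of the path. The step has a reaction energy of -19.9 kcal/mol in electronic energy between the minima at the two ends of the path at B3LYP-D3(BJ)/def2-SVP in the gas phase.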